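The bonds to account for stand in the drawing: `CCOC(=O)[C:7]#[N+:8][S-:6].c1coc([C:3]#[N:9])n1>>CCOC(=O)[c:7]1[n:8][s:6][c:3](-c2ncco2)[n:9]1`. Two bonds form: C7, which bears the ester group, bonds to N9, and S6 bonds to C3, the carbon of the cyano group. The drawing marks no bond as breaking; C7-N8 and N9-C3, each drawn triple on the left, stand in the new ring on the right. The product carries a new five-membered ring.

As drawn, from left to right, this step is a 1,3-dipolar cycloaddition of a nitrile sulfide to a cyano group.

What has to be known before anyone quotes a barrier for this step? Which kind of energy is meant, and counted from what? The first quotation needs a convention: unless something else is named, barriers are counted from the separated molecules and given in electronic energy, in the gas phase, at ωB97M-V/def2-TZVP//B3LYP-D3(BJ)/def2-SVP. On that footing the step has a barrier of 6.1 kcal/mol above the separated molecules, in electronic energy at ωB97M-V/def2-TZVP//B3LYP-D3(BJ)/def2-SVP in the gas phase.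

What happens to that number once the vibrations enter? With the zero-point term included, the step shows a barrier of 6.6 kcal/mol above the separated molecules, in electronic energy with zero-point energy at ωB97M-V/def2-TZVP//B3LYP-D3(BJ)/def2-SVP in the gas phase. The next kind of energy to test is enthalpy, which brings a barrier of 6.4 kcal/mol above the separated molecules, in enthalpy at ωB97M-V/def2-TZVP//B3LYP-D3(BJ)/def2-SVP in the gas phase. And free energy? Taken harmonically, it comes to a barrier of 18.6 kcal/mol above the separated molecules, in free energy (harmonic, 1 atm) at ωB97M-V/def2-TZVP//B3LYP-D3(BJ)/def2-SVP in the gas phase.

How are the soft vibrations to be handled? The treatment of low modes after Grimme places each vibration's entropy between that of a harmonic oscillator and that of a free rotor, the softer the vibration the closer to the rotor, while zero-point energy and enthalpy stay harmonic. Applied to this step, that treatment yields a barrier of 20.0 kcal/mol above the separated molecules, in free energy (low modes after Grimme, 1 atm) at ωB97M-V/def2-TZVP//B3LYP-D3(BJ)/def2-SVP in the gas phase.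

The standard state is still open. Changing it in the harmonic free energy leads to a barrier of 16.7 kcal/mol above the separated molecules, in free energy (harmonic, 1 M) at ωB97M-V/def2-TZVP//B3LYP-D3(BJ)/def2-SVP in the gas phase. The same change after Grimme leads to a barrier of 18.1 kcal/mol above the separated molecules, in free energy (low modes after Grimme, 1 M) at ωB97M-V/def2-TZVP//B3LYP-D3(BJ)/def2-SVP in the gas phase.

One assumption remains untested: the zero itself. The two partners also form a complex, and that minimum at the reactant end of the path is a starting point of its own. Counted from there, the step has a barrier of 12.4 kcal/mol above the complex of the two partners, in electronic energy at ωB97M-V/def2-TZVP//B3LYP-D3(BJ)/def2-SVP in the gas phase. For free energy, that zero carries a barrier of 14.5 kcal/mol above the complex of the two partners, in free energy (harmonic, 1 M) at ωB97M-V/def2-TZVP//B3LYP-D3(BJ)/def2-SVP in the gas phase.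

Where does the step lead? The path closes with a reaction energy of -59.2 kcal/mol between the minima at the two ends of the path, in electronic energy at ωB97M-V/def2-TZVP//B3LYP-D3(BJ)/def2-SVP in the gas phase. The calculation also reports a reaction energy of -49.8 kcal/mol between the minima at the two ends of the path, in electronic energy at B3LYP-D3(BJ)/def2-SVP in the gas phase.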